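`CO[C@@H:2]1[C:1](=O)[CH:5]=[C:7]1O[Si](C)(C)C`

We change one thing on the board, the group on C7: trimethylsiloxy in one member, phenoxy in the other. The trimethylsiloxy member is drawn as `CO[C@@H:2]1[C:1](=O)[CH:5]=[C:7]1O[Si](C)(C)C>>CO/[CH:2]=[C:7](/O[Si](C)(C)C)[CH:5]=[C:1]=O`, and the phenoxy member as `CO[C@@H:2]1[C:1](=O)[CH:5]=[C:7]1Oc1ccccc1>>CO/[CH:2]=[C:7](/Oc1ccccc1)[CH:5]=[C:1]=O`.

Let us walk round the ring. C1 carries the carbonyl oxygen, C2 carries the methoxy group, C5 carries a hydrogen, and C7 carries the group we have changed. C1-C2 breaks. C1-C5 rises to a double bond, C7-C2 rises to a double bond, and C5-C7 drops to a single bond. C7 keeps all its neighbours, and it stands next to C2, the atom that loses its bond to C1. The changed group therefore sits one atom away from the bond that breaks.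

That leaves us with three questions. Does the barrier move when the group on C7 is exchanged? Does C1-C2 stand at a different length at the two saddle points? And where does each step end?

We start with the energies, and we fix the convention: the level is ωB97M-V/def2-TZVP//B3LYP-D3(BJ)/def2-SVP in the gas phase and the energies are given in electronic energy, unless something else is named; a barrier is counted from the reactant at its lowest located minimum. Taking the two members in turn, from the trimethylsiloxy member to the phenoxy member the barrier in electronic energy above the reactant at its lowest located minimum at ωB97M-V/def2-TZVP//B3LYP-D3(BJ)/def2-SVP in the gas phase goes down by 5.4 kcal/mol, from 38.7 kcal/mol to 33.3 kcal/mol.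

Now we look at each saddle point, beginning with the one bond drawn as breaking. In the calculation, C1-C2 at the transition state of the trimethylsiloxy member, 2.15 Å, and that bond at the transition state of the phenoxy member, 2.15 Å, are about the same. We also want to place each saddle point along its path, and for that we note that the bond orders are of Wiberg's kind, in the IAO basis, at B3LYP-D3(BJ)/def2-SVP. On that placing, the transition state is central in both members.

Next we go to the far end of the path, the ring-opened products. Here the reaction energy in electronic energy between the reactant and the product, each at its lowest located minimum at ωB97M-V/def2-TZVP//B3LYP-D3(BJ)/def2-SVP in the gas phase for the phenoxy member, 0.9 kcal/mol, is lower than that for the trimethylsiloxy member, 5.5 kcal/mol.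

We close on the barriers: the barrier in electronic energy above the reactant at its lowest located minimum at B3LYP-D3(BJ)/def2-SVP in the gas phase for the trimethylsiloxy member, 35.2 kcal/mol, is higher than that for the phenoxy member, 30.9 kcal/mol.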